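Look at the ring with me before anything moves. The reactant is `FC(F)(F)O[CH:7]1[CH:9]=[CH:5][CH:1]=[CH:8]1`, a five-membered carbon ring. C7 is the one saturated ring carbon. It carries H7 and, through oxygen, the trifluoromethoxy group. Its two ring neighbours are C9 and C8. As drawn, C9 is doubly bonded to C5, C5 is singly bonded to C1, and C1 is doubly bonded to C8.

What has to happen to reach the product `FC(F)(F)O[C:7]1=[CH:9][CH:5]=[CH:1][CH2:8]1`? The H7-C7 bond breaks and the H7-C8 bond forms. C7 and C8 are direct neighbours, so the hydrogen moves from one ring atom to the next. The ring bonds are redrawn along with it. C7-C9 rises to a double bond. C9-C5 drops to a single bond. C5-C1 rises to a double bond. C1-C8 drops to a single bond. In the product the trifluoromethoxy group stands on a doubly bonded carbon, and C8 is the saturated one.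

What would you say with only these drawings in hand? The forecaster pictured a compact bridged arrangement in which H7 would be shared between C7 and C8. It reasoned that the ring keeps the hydrogen close to its destination, so the barrier should be moderate. The forecaster thought that the oxygen substituent on C7 would weaken the bond to H7 somewhat. With H7 expected at roughly equal distances from both carbons, the forecaster concluded that neither bond change would lead and that the two would go together. The forecaster judged that the transition state would be central. It expected a single stage with no plateau on the way.

Now walk the path from the reactant end. Two conventions are needed: unless something else is named, an energy here is an electronic energy at B3LYP-D3(BJ)/def2-SVP in the gas phase, and a barrier is counted from the minimum at the reactant end of the path, and bond orders are Wiberg bond orders in the IAO basis.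

Keep your eye on H7 and its two carbon partners on the way up: 26% into the stretch of the path in which the bonds change, the electronic energy at B3LYP-D3(BJ)/def2-SVP in the gas phase stands at 18.4 kcal/mol above the minimum at the reactant end of the path; H7-C8 is 1.59 Å long (bond order 0.14), H7-C7 is 1.17 Å long (0.72).

Where is the top? In the calculation, the transition state lies at 49% of the stretch of the path in which the bonds change. How high is it? The climb comes out as a 25.5 kcal/mol barrier in electronic energy above the minimum at the reactant end of the path at B3LYP-D3(BJ)/def2-SVP in the gas phase. A single-point energy on the same geometries yields a 26.7 kcal/mol barrier in electronic energy above the minimum at the reactant end of the path at ωB97M-V/def2-TZVP//B3LYP-D3(BJ)/def2-SVP in the gas phase. On that height, the blind forecast of 26.0 kcal/mol for the barrier in electronic energy above the minimum at the reactant end of the path at B3LYP-D3(BJ)/def2-SVP in the gas phase came out 0.5 kcal/mol too high, which counts as a hit.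

Now cross over and ask the same of H7 on the product side: 72% into the stretch of the path in which the bonds change, the electronic energy at B3LYP-D3(BJ)/def2-SVP in the gas phase stands at 17.6 kcal/mol above the minimum at the reactant end of the path; H7-C8 is 1.18 Å long (bond order 0.71), H7-C7 is 1.55 Å long (0.16).

What about the place of the saddle point? The blind forecast that the transition state would be central holds: judged by how far the bond changes have come, the transition state is central.

Then the two bonds to hydrogen, each with its own midpoint. H7-C7 reaches half of its change at 49% of the stretch of the path in which the bonds change. H7-C8 reaches half of its change at 52% of that stretch. As for the sequence, the blind forecast that the two bonds would change together along the path is left without a verdict here.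

That leaves the shape of the whole path, and here the forecast that the path would run in one stage holds: along the path the bonds change in one stage.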